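The ring in which the bonds change has six atoms at the saddle point of this step: `C[C:4](=[O:7])[O:2][C@H:1]1CC[CH2:8]1>>C[C:4]([OH:7])=[O:2].C1C[CH:8]=[CH:1]1`. Read round it, that ring runs H8, O7, C4, O2, C1, C8 and back to H8.

What does the reactant hold? It is the acetate ester of cyclobutanol, and its carbocycle has four carbons as drawn. C1 is one of those carbons and bears O2, the single-bonded oxygen of the ester group. C4 is the carbonyl carbon, with O7 as its double-bonded oxygen and a methyl group as its third substituent. C8 is a neighbour of C1 in the carbocycle and bears H8, one of its two hydrogens.

Which bonds must change at the hydrogen? O7 is the atom that takes it up: H8-O7 forms and H8-C8 breaks.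

What happens at the carbocycle? C1-O2 breaks, and C8-C1 rises to a double bond. That leaves cyclobutene, `C1=CCC1`.

What happens at the ester group? O2-C4 rises to a double bond, and C4-O7 drops to a single bond. That leaves acetic acid, `CC(=O)O`.

What becomes of the two oxygens? They trade roles. O2 starts as the single-bonded oxygen on C1 and ends as the double-bonded oxygen of the acid, while O7 starts double-bonded and ends bearing the former H8. The methyl group and the two other carbons of the carbocycle carry no changing bond, and the one reactant gives two products.

How high does this saddle point lie?

Each number in a solvent rests on single points at the gas-phase geometries, in electronic energy at B3LYP-D3(BJ)/def2-SVP, and is set against the gas phase; the barrier is counted from the minimum at the reactant end of the path; up to 0.5 kcal/mol counts as about the same. The calculation gives this step a barrier of 48.1 kcal/mol in the gas phase.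

With the conductor-like model, acetonitrile lowers the barrier by 0.7 kcal/mol; toluene lowers it by 0.4 kcal/mol: the second counts as about the same as in the gas phase. With SMD, acetonitrile lowers the barrier by 0.6 kcal/mol; toluene lowers it by 0.4 kcal/mol: the second counts as about the same as in the gas phase. The conductor-like model and SMD lie within 0.5 kcal/mol of each other in the barrier, for each solvent.

The charges are IAO charges. The named atoms are H8 on C8, C1 and C8 of the carbocycle, and O2, C4 and O7 of the ester group: H8-O7 forms, H8-C8 breaks, C1-O2 breaks, C8-C1 rises to a double bond, O2-C4 rises to a double bond, and C4-O7 drops to a single bond. At the transition state the named atoms bear 0.35 e more charge, signs aside, than at the reactant end of the path. In every 100 steps computed alike whose named atoms bear over 0.10 e more charge, signs aside, at the transition state, acetonitrile in the conductor-like model lowers the barrier in 64, raises it in 15 and leaves it about the same in 21: this step belongs to the 64 with the lower barrier; in SMD acetonitrile lowers this step's barrier.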